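Start with what the drawing itself shows: `c1ccc([N+:3](=[CH2:6])[O-:1])cc1.O=C1OC[CH:7]=[CH:9]1>>O=C1OC[C@H:7]2[CH2:6][N:3](c3ccccc3)[O:1][C@@H:9]12`. In the first partner, N3 carries a phenyl ring, a formal positive charge, O1 with its formal negative charge, and the methylene carbon C6. In the second, C9 stands next to the carbonyl carbon of a five-membered lactone, and C7 stands next to the ring methylene group. As drawn, from left to right, this step is a 1,3-dipolar cycloaddition of a nitrone to an alkene. What must change? C6-C7 forms and O1-C9 forms, which closes a new ring of five atoms: O1, N3, C6, C7 and C9. The saddle point in question is the exo one.

What could be said before any calculation? The forecaster reasoned that the phenyl group on N3 would leave this dipole less reactive than an alkyl one. It thought a ring alkene with two substituents should make the transition state harder to reach. The forecaster reasoned that trading two pi bonds for two new single bonds would be strongly downhill in electronic energy, and that the fused bicyclic product and the lost conjugation with the phenyl ring would temper the gain.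

A sceptic first asks what a quoted barrier refers to. For this text, the level is ωB97M-V/def2-TZVP//B3LYP-D3(BJ)/def2-SVP in the gas phase, the energies are given in electronic energy and a barrier is counted from the separated molecules, unless something else is named. On that footing the calculation finds a 9.9 kcal/mol barrier above the separated molecules, in electronic energy at ωB97M-V/def2-TZVP//B3LYP-D3(BJ)/def2-SVP in the gas phase. The blind forecast of 13.0 kcal/mol for the barrier in electronic energy above the separated molecules at ωB97M-V/def2-TZVP//B3LYP-D3(BJ)/def2-SVP in the gas phase turned out 3.1 kcal/mol too high.

Is that bare electronic figure the whole answer? Zero-point energy is the vibrational energy that a molecule keeps even at absolute zero. Including it, the saddle point shows an 11.4 kcal/mol barrier above the separated molecules, in electronic energy with zero-point energy at ωB97M-V/def2-TZVP//B3LYP-D3(BJ)/def2-SVP in the gas phase. Enthalpy comes next, with a 10.9 kcal/mol barrier above the separated molecules, in enthalpy at ωB97M-V/def2-TZVP//B3LYP-D3(BJ)/def2-SVP in the gas phase. And free energy, but which one? The harmonic treatment yields a 24.2 kcal/mol barrier above the separated molecules, in free energy (harmonic, 1 atm) at ωB97M-V/def2-TZVP//B3LYP-D3(BJ)/def2-SVP in the gas phase. With the low modes treated differently, the figure becomes a 25.1 kcal/mol barrier above the separated molecules, in free energy (low modes after Grimme, 1 atm) at ωB97M-V/def2-TZVP//B3LYP-D3(BJ)/def2-SVP in the gas phase. A change of standard state then leaves a 23.2 kcal/mol barrier above the separated molecules, in free energy (low modes after Grimme, 1 M) at ωB97M-V/def2-TZVP//B3LYP-D3(BJ)/def2-SVP in the gas phase. Its harmonic counterpart is a 22.3 kcal/mol barrier above the separated molecules, in free energy (harmonic, 1 M) at ωB97M-V/def2-TZVP//B3LYP-D3(BJ)/def2-SVP in the gas phase. A cross-check comes from the geometries' own level, where going from electronic energy to free energy (harmonic, 1 atm) at B3LYP-D3(BJ)/def2-SVP in the gas phase raises the barrier, counted from the separated molecules, by 14.3 kcal/mol.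

How much depends on the method, with the structures left untouched? Keeping the structures of the saddle point and of the minima on both sides as B3LYP-D3(BJ)/def2-SVP gave them, the barrier in electronic energy above the separated molecules in the gas phase is 3.3 kcal/mol at B3LYP-D3(BJ)/def2-SVP, 10.8 kcal/mol at B3LYP/6-31G(d), 9.6 kcal/mol at ωB97X-D/6-311+G(d,p), 6.1 kcal/mol at ωB97X-D/def2-SVP and 9.9 kcal/mol at ωB97M-V/def2-TZVP. Taken one at a time, with B3LYP-D3(BJ)/def2-SVP as the reference, B3LYP/6-31G(d)//B3LYP-D3(BJ)/def2-SVP gives a barrier, counted from the separated molecules, that is 7.5 kcal/mol higher, in electronic energy in the gas phase. Then, with B3LYP-D3(BJ)/def2-SVP as the reference, ωB97X-D/6-311+G(d,p)//B3LYP-D3(BJ)/def2-SVP gives a barrier, counted from the separated molecules, that is 6.3 kcal/mol higher, in electronic energy in the gas phase. Finally, with B3LYP-D3(BJ)/def2-SVP as the reference, ωB97X-D/def2-SVP//B3LYP-D3(BJ)/def2-SVP gives a barrier, counted from the separated molecules, that is 2.8 kcal/mol higher, in electronic energy in the gas phase.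

What about a surrounding medium? At B3LYP-D3(BJ)/def2-SVP, in electronic energy, a conductor-like polarizable continuum model of acetonitrile in place of the gas phase raises the barrier, counted from the separated molecules, by 1.1 kcal/mol. A second continuum treatment of that solvent is the next check: at B3LYP-D3(BJ)/def2-SVP, in electronic energy, the SMD (solvation model based on density) continuum model of acetonitrile in place of the gas phase moves the barrier, counted from the separated molecules, by 0.6 kcal/mol: the two values count as about the same. A different solvent remains to be asked about: at B3LYP-D3(BJ)/def2-SVP, in electronic energy, a conductor-like polarizable continuum model of toluene in place of the gas phase moves the barrier, counted from the separated molecules, by 0.7 kcal/mol: the two values count as about the same.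

Where does the step lead? The path ends with a reaction energy of -22.3 kcal/mol between the minima at the two ends of the path, in electronic energy at ωB97M-V/def2-TZVP//B3LYP-D3(BJ)/def2-SVP in the gas phase. The geometry's own level gives a reaction energy of -16.6 kcal/mol between the minima at the two ends of the path, in electronic energy at B3LYP-D3(BJ)/def2-SVP in the gas phase. The calculation also has a reaction energy of -33.6 kcal/mol between the separate, relaxed molecules of the two sides, in electronic energy at ωB97M-V/def2-TZVP//B3LYP-D3(BJ)/def2-SVP in the gas phase. The blind forecast of -27.0 kcal/mol for the reaction energy in electronic energy between the separate, relaxed molecules of the two sides at ωB97M-V/def2-TZVP//B3LYP-D3(BJ)/def2-SVP in the gas phase turned out 6.6 kcal/mol too high.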